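Six reacting atoms form the ring in which the bonds change, and the step as drawn is `CO[C:6]1=[CH:4][CH:9]=[CH:1]CC1.CC(=O)[C:2]#[CH:3]>>CO[C@@:6]12CC[C@@H:1]([CH:9]=[CH:4]1)[C:2](C(C)=O)=[CH:3]2`. Four of the six, C6, C4, C9 and C1, lie in a row in the ring of `CO[C:6]1=[CH:4][CH:9]=[CH:1]CC1`; the other two, C2 and C3, are the alkyne carbons of `[CH:3]#[C:2]C(C)=O`. Reading the scheme as I read any other, C6 carries the methoxy group, C2 carries the acetyl group, and C3 is the alkyne end with its one hydrogen. Two new bonds have to be made: C6-C3 forms and C1-C2 forms. These bonds tie the old ring across, so the product has three two-carbon bridges joining C6 and C1. The double bonds of the old ring move as well: C6-C4 drops to a single bond, C9-C1 drops to a single bond, and C4-C9 rises to a double bond. C3-C2, a triple bond in the alkyne, stands as a double bond in the product.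

As drawn, from left to right, this step is a Diels-Alder reaction with an alkyne as the dienophile. Turning an acyl group about its bond to the alkyne carbon can give more than one saddle point, and only one of them is given here, so its barrier is not shown to be the lowest; in a check of twelve reactions of ester and ketone alkynes (b3lyp-d3bj with def2-svp, three starts each, one group turned) two or three were found, the next about as high as the lowest on ten.

Anyone planning to make this bridged ring has some plain questions. How high is the climb to the saddle point? From which starting point is that height counted? How far do the figures move when the method or the surroundings change? And where does the path end?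

Every figure needs its terms. The setting, unless another is named: electronic energy, ωB97M-V/def2-TZVP//B3LYP-D3(BJ)/def2-SVP, the gas phase, with a barrier measured from the separated molecules. For this saddle point, the calculation arrives at a barrier of 17.8 kcal/mol above the separated molecules, in electronic energy at ωB97M-V/def2-TZVP//B3LYP-D3(BJ)/def2-SVP in the gas phase.

Two molecules that meet also form a complex on the path, and that gives the count a second starting point. Counted from there, the saddle point stands at a barrier of 22.1 kcal/mol above the complex of the two partners, in electronic energy at ωB97M-V/def2-TZVP//B3LYP-D3(BJ)/def2-SVP in the gas phase. For the distance between the two zeros, counted from the complex of the two partners the barrier in electronic energy at B3LYP-D3(BJ)/def2-SVP in the gas phase is 6.5 kcal/mol higher than counted from the separated molecules. One caution: in a basis of this size each partner borrows the other's basis functions once the two are close, which lowers the complex and the transition state by a few kcal/mol against the separated molecules (basis-set superposition).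

Now I leave the structures alone and swap only the method used for the energy. Keeping the structures of the saddle point and of the minima on both sides as B3LYP-D3(BJ)/def2-SVP gave them, the barrier in electronic energy above the separated molecules in the gas phase is 11.2 kcal/mol at B3LYP-D3(BJ)/def2-SVP, 20.7 kcal/mol at B3LYP/6-31G(d), 10.3 kcal/mol at B3LYP-D3(BJ)/6-31G(d), 14.8 kcal/mol at B3LYP-D3(BJ)/def2-TZVP and 17.8 kcal/mol at ωB97M-V/def2-TZVP. The method that supplied the geometries serves as the reference for three comparisons. Set against B3LYP-D3(BJ)/def2-SVP, B3LYP/6-31G(d)//B3LYP-D3(BJ)/def2-SVP raises the barrier, counted from the separated molecules, by 9.5 kcal/mol; both barriers are in electronic energy in the gas phase. Next, set against B3LYP-D3(BJ)/def2-SVP, B3LYP-D3(BJ)/6-31G(d)//B3LYP-D3(BJ)/def2-SVP moves the barrier, counted from the separated molecules, by 0.9 kcal/mol: the two values count as about the same; both barriers are in electronic energy in the gas phase. Third, set against B3LYP-D3(BJ)/def2-SVP, B3LYP-D3(BJ)/def2-TZVP//B3LYP-D3(BJ)/def2-SVP raises the barrier, counted from the separated molecules, by 3.6 kcal/mol; both barriers are in electronic energy in the gas phase.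

Last comes the surrounding medium, with two solvents, each in two continuum models. Going from the gas phase to a conductor-like polarizable continuum model of acetonitrile at B3LYP-D3(BJ)/def2-SVP, in electronic energy, moves the barrier, counted from the separated molecules, by 0.9 kcal/mol: the two values count as about the same, and going from the gas phase to the SMD (solvation model based on density) continuum model of acetonitrile at B3LYP-D3(BJ)/def2-SVP, in electronic energy, raises the barrier, counted from the separated molecules, by 1.5 kcal/mol. Going from the gas phase to a conductor-like polarizable continuum model of toluene at B3LYP-D3(BJ)/def2-SVP, in electronic energy, moves the barrier, counted from the separated molecules, by 0.5 kcal/mol: the two values count as about the same, and going from the gas phase to the SMD (solvation model based on density) continuum model of toluene at B3LYP-D3(BJ)/def2-SVP, in electronic energy, raises the barrier, counted from the separated molecules, by 1.4 kcal/mol.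

Now the end of the path. The step has a -46.9 kcal/mol reaction energy between the minima at the two ends of the path, in electronic energy at ωB97M-V/def2-TZVP//B3LYP-D3(BJ)/def2-SVP in the gas phase. The calculation also gives a -44.4 kcal/mol reaction energy between the minima at the two ends of the path, in electronic energy at B3LYP-D3(BJ)/def2-SVP in the gas phase.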